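`CC[CH2:3][C@@H:7](C=O)[O:5][C:8](SC)=[S:6]>>CC/[CH:3]=[CH:7]/C=O.CS[C:8](=[O:5])[SH:6]`

`CS[C:8](=[S:6])[O:5][C@H:7](C=O)[CH2:3]C(F)(F)F>>CS[C:8]([SH:6])=[O:5].O=C/[CH:7]=[CH:3]/C(F)(F)F`

Each of the two reactions drawn here, read from left to right, is a Chugaev elimination.

One thing differs between the two structures: the group on C3, an ethyl group in the ethyl member and a trifluoromethyl group in the trifluoromethyl member. The rest of each reactant is shared. Each is a xanthate ester: C7 carries a hydrogen, a formyl group and O5, and O5 is joined to C8, which bears the thione sulfur S6 and a methylthio group. C3 is bonded to C7 and carries H3 and a second hydrogen. In both reactions the H3-S6 bond forms, while the H3-C3 and C7-O5 bonds break. C3-C7 rises to a double bond, O5-C8 rises to a double bond, and C8-S6 drops to a single bond. H3, C3, C7, O5, C8 and S6 make up a ring of six atoms at the transition state. The varied group therefore sits directly on a reacting atom, C3, which gives up H3. The ethyl member yields a trans unsaturated aldehyde with ethyl on C3 and formyl on C7; the trifluoromethyl member yields its counterpart with trifluoromethyl on C3. The second product is common to both: a methyl dithiocarbonate, with O5 as the carbonyl oxygen on C8 and the former H3 on S6.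

The two barriers have the same kind of zero: the reactant at its lowest located minimum; all barriers here are electronic energies in the gas phase; no lower barrier is named where the two lie within 1.0 kcal/mol; one set of geometries, from B3LYP-D3(BJ)/def2-SVP, serves both levels.

The ethyl member's barrier stands at 43.9 kcal/mol and the trifluoromethyl member's at 47.3 kcal/mol at M06-2X/def2-TZVP, a gap of 3.4 kcal/mol with the ethyl member as the lower.

At ωB97M-V/def2-TZVP the calculation gives 42.9 kcal/mol for the ethyl member and 45.8 kcal/mol for the trifluoromethyl member; the ethyl member's is the lower by 2.9 kcal/mol.

Going from M06-2X/def2-TZVP to ωB97M-V/def2-TZVP, the barrier of the ethyl member moves by -1.0 kcal/mol, that of the trifluoromethyl member by -1.5 kcal/mol; the gap, the trifluoromethyl member's barrier less the ethyl member's, goes from +3.4 kcal/mol to +2.9 kcal/mol: a move of 0.5 kcal/mol.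

Among 116 counted pairs that 135 reactions of the class form, the same change of level moves a barrier by 1.7 kcal/mol in the median and a pair's gap by 0.2 kcal/mol, sizes without sign; eight of ten gaps move by 0.5 kcal/mol or less; where the gap is called at M06-2X/def2-TZVP, in 83 pairs, the order holds at ωB97M-V/def2-TZVP in 79, turns in none and is too close to call in 4; the count takes in this pair too.

Where a further pair of the class comes in, the gap at M06-2X/def2-TZVP stands for the gap at ωB97M-V/def2-TZVP, give or take 0.5 kcal/mol in eight cases of ten; a barrier by itself moves by 1.7 kcal/mol in the median, at least twice as far as a gap (0.2 kcal/mol); these numbers are on the change of level alone, not on how true either level is.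

This pair's own move of the gap, 0.5 kcal/mol, lies within the 0.5 kcal/mol that covers eight cases of ten; the ethyl member has the lower barrier at M06-2X/def2-TZVP and at ωB97M-V/def2-TZVP alike: the order holds.

How often such an estimate holds was counted on some computed cases of the class; for further cases it may hold less often.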